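Two bonds have to be made in `CC[CH:2]=[N+:6]=[N-:5].COC[CH:9]=[S:8]>>CC[C@@H:2]1[N:6]=[N:5][C@H:9](COC)[S:8]1`: C2-S8 and N5-C9. As drawn, S8-C9 drops to a single bond, and C2-N6 drops to a single bond as well. Every pair of atoms joined on the left stays joined on the right.

Take the atoms one at a time. C2 carries the ethyl group and one hydrogen, and a double bond joins it to N6. N6 is the middle nitrogen, with a formal positive charge, and N5 at the end carries a formal negative charge. In the other molecule, C9 carries the methoxymethyl group and one hydrogen, and a double bond joins it to S8. C2 has to reach S8, and N5 has to reach C9. In the drawn product, C2, N6, N5, C9 and S8 make a five-membered ring, with a double bond between N6 and N5.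

As drawn, from left to right, this step is a 1,3-dipolar cycloaddition of a diazo compound to a thiocarbonyl group.

A drawing shows which atoms are joined; it carries no heights. Unless something else is named, an energy here is an electronic energy at B3LYP-D3(BJ)/def2-SVP in the gas phase and a barrier is counted from the complex of the two partners. The charges are IAO charges and the bond orders are of Wiberg's kind, in the IAO basis.

So to the path. Where does the transition state lie? 36% of the stretch of the path in which the bonds change lies before the transition state. How far apart do C2 and S8, and N5 and C9, stand at that place, and at what energy? At 36% of the stretch of the path in which the bonds change, the electronic energy at B3LYP-D3(BJ)/def2-SVP in the gas phase is 3.8 kcal/mol above the complex of the two partners, with C2-S8 at 2.49 Å (bond order 0.30), N5-C9 at 2.30 Å (0.29). How much of the bond-making does that amount to? The two forming bonds have made 27% of their change in bond order at the transition state, on average: by that measure (under 40% early, over 60% late) it is early; where it lies on the way, in per cent of the stretch, is another measure. And how high is the climb? The calculation gives a 3.8 kcal/mol barrier at B3LYP-D3(BJ)/def2-SVP in the gas phase, in electronic energy, above the complex of the two partners, next to a 4.7 kcal/mol barrier at ωB97M-V/def2-TZVP//B3LYP-D3(BJ)/def2-SVP in the gas phase, in electronic energy, above the complex of the two partners.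

Now test the two new bonds against each other. Does C2-S8 change sooner than N5-C9, or the reverse? Along the path C2-S8 and N5-C9 change together. At what point of the stretch does each bond reach the midpoint of its change? C2-S8 has made half of its change by 53% of the stretch of the path in which the bonds change, and N5-C9 has made half of its change by 56% of that stretch. And at the transition state itself, which of C2-S8 and N5-C9 has come further? C2-S8 and N5-C9 are about equally far along at the transition state. The path runs in one stage.

Now look again at C2-S8 and N5-C9, at the last point to inspect: how long are they there, and at what energy? At 97% of the stretch of the path in which the bonds change, the electronic energy at B3LYP-D3(BJ)/def2-SVP in the gas phase is 24.0 kcal/mol below the complex of the two partners, with C2-S8 at 1.99 Å (bond order 0.89), N5-C9 at 1.55 Å (0.94). The point at 97% of that stretch is not the path's end: its energy stands 6.1 kcal/mol above the minimum at the product end of the path. The step comes with a reaction energy of -30.1 kcal/mol at B3LYP-D3(BJ)/def2-SVP in the gas phase, in electronic energy, between the minima at the two ends of the path.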